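What did the forecaster think on seeing these two structures? The forecaster thought of a five-membered ring closing from a three-atom unit and a triple bond. Before we go into that reasoning, let us fix the names. In what comes next, partner A is `[CH2:2]=[N+:1]([O-:6])CC(=O)OC`, which bears N1, C2 and O6, and partner B is `[CH:8]#[C:5]OC`, which bears C5 and C8. Read the drawing with me. In partner A the nitrogen N1 bears a formal positive charge, is doubly bonded to the methylene carbon C2 and singly bonded to the negatively charged O6; an ester group hangs one carbon away from N1. In partner B the methoxy group stands on C5, and C8 is the terminal carbon with its hydrogen. The whole change is `COC(=O)C[N+:1](=[CH2:2])[O-:6].CO[C:5]#[CH:8]>>COC(=O)C[N:1]1[CH2:2][C:5](OC)=[CH:8][O:6]1`. C2-C5 forms and O6-C8 forms, and the product `COC(=O)CN1CC(OC)=CO1` is a five-membered ring as drawn.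

Now the reasoning from the structures alone. The forecaster reasoned that the unsubstituted C2 would be an open and fairly electrophilic end, and that O6 would be the nucleophilic end. It reasoned that the methoxy group should push electron density toward C8. The forecaster judged that the two partners would suit each other in polarity, which is mistaken for the drawn orientation: the nucleophilic O6 bonds to the electron-rich C8, so the ends are mismatched. The ester group was thought to be too remote to count for anything beyond a slight inductive pull. From there the forecaster argued that the carbon-carbon contact would carry the main charge transfer, so it expected C2-C5 to be the shorter of the two forming bonds at the saddle point. How high should the climb be? The forecaster thought that alkynes should react less readily than comparable alkenes, and that partner A would be a dipole of middling reactivity, so it expected a barrier in the usual range for this kind of ring closure. And the look of the saddle point? The forecaster assumed that ring formation would be very downhill, so it expected both forming bonds to remain long and the transition state to be early.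

Turn to the calculation, and begin with geometry. The reacting atoms form a ring of five atoms at the saddle point, and along the path the bonds change in one stage. Where does the carbon-carbon contact stand? The optimised saddle point has C2-C5 at 2.15 Å at the transition state. On this distance, the forecast of 2.15 Å for C2-C5 came out exactly right, which counts as a hit. For scale, the finished ring shows C2-C5 at 1.51 Å at the product end of the path. And the oxygen end? There the same structure has O6-C8 at 2.26 Å at the transition state. The forecast of 2.45 Å for O6-C8 came out 0.19 Å too long. In the finished ring you find O6-C8 at 1.38 Å at the product end of the path.

How far have the bonds come in electronic terms? You need a convention here: charges are IAO charges and bond orders are Wiberg bond orders in the IAO basis, at B3LYP-D3(BJ)/def2-SVP. By that count C2-C5 stands at 33% of its change in bond order at the transition state, and O6-C8 stands at 25% of its change in bond order. Put as one figure, on average the two forming bonds stand at 29% of their change in bond order. Regarding the position of the saddle point along the path, the blind forecast that the transition state would be early holds: the transition state is early.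

What does it cost to get there? A word on conventions once more: the level is ωB97M-V/def2-TZVP//B3LYP-D3(BJ)/def2-SVP in the gas phase and the energies are given in enthalpy, unless something else is named; a barrier is counted from the complex of the two partners. Split the climb into its parts and you see that the 12.4 kcal/mol of electronic energy to distort partner A, the 9.8 kcal/mol of electronic energy to distort partner B and the electronic interaction energy of -15.3 kcal/mol between them add up to the barrier of 6.9 kcal/mol in electronic energy above the separated molecules at B3LYP-D3(BJ)/def2-SVP in the gas phase. At the far end of the path the ring closure comes with a -50.0 kcal/mol reaction energy in enthalpy between the minima at the two ends of the path at ωB97M-V/def2-TZVP//B3LYP-D3(BJ)/def2-SVP in the gas phase. How does the height depend on the functional? With the geometries fixed, one method yields a barrier of 12.8 kcal/mol in enthalpy above the complex of the two partners at PBE0-D3(BJ)/def2-SVP//B3LYP-D3(BJ)/def2-SVP in the gas phase, and another yields a barrier of 18.1 kcal/mol in enthalpy above the complex of the two partners at ωB97X-D/6-311+G(d,p)//B3LYP-D3(BJ)/def2-SVP in the gas phase. The value we take as our reference is a barrier of 16.8 kcal/mol in enthalpy above the complex of the two partners at ωB97M-V/def2-TZVP//B3LYP-D3(BJ)/def2-SVP in the gas phase. For the height of the climb, the blind forecast of 15.0 kcal/mol for the barrier in enthalpy above the complex of the two partners at ωB97M-V/def2-TZVP//B3LYP-D3(BJ)/def2-SVP in the gas phase came out 1.8 kcal/mol too low, which counts as a hit.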